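The question: for `CO[c:7]1o[cH:9][cH:5][cH:3]1.Clc1ccccc1[CH:6]=[O:1]>>CO[C@:7]12O[C@H:9]([CH:5]=[CH:3]1)[C@H:6](c1ccccc1Cl)[O:1]2`, which bonds form, how high is the barrier and what does the transition state look like?

On seeing the structures, the forecaster thought that the methoxy group on C7 would make the furan ring strongly electron rich. As drawn, from left to right, this step is a hetero-Diels-Alder reaction of a diene with a heterodienophile. Partner A is `CO[c:7]1[cH:3][cH:5][cH:9]o1`, which bears C3, C5, C7 and C9, and partner B is `[O:1]=[CH:6]c1ccccc1Cl`, which bears O1 and C6.

The structures can be read directly. The ring of partner A holds one oxygen and four carbons: C7 and C9 flank the oxygen, while C3 and C5 lie between them, with C3 joined to C7 and C5 joined to C9. Partner B is an aldehyde: C6 is doubly bonded to O1 and carries a phenyl ring with a chlorine on the neighbouring ring position. Two bonds form, C9-C6 and C7-O1. C5-C3 rises to a double bond, while C9-C5, C3-C7 and C6-O1 drop to a single bond. In the product C7 bears three oxygen atoms: the methoxy oxygen, the former ring oxygen and O1. At the transition state the reacting atoms form a ring of six atoms, and the path is the endo one.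

The forecaster reasoned that C9 would be the most nucleophilic site of partner A, since positive charge developing at C7 should be stabilised by the ring oxygen and the methoxy oxygen. It reasoned that the ortho chlorine would draw density from C6 and make that carbon a better electrophile. The forecaster expected C9-C6 to be formed to a larger degree at the transition state and C7-O1 to stay noticeably longer. The forecaster reasoned that giving up the intact furan ring would cost energy. It thought that the electronic match of the two partners would lower the barrier against that cost. The forecaster concluded from this balance what the barrier should be. The forecaster inferred that intermediate bond lengths would place the transition state centrally on the path.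

Now the calculation. The level is ωB97M-V/def2-TZVP//B3LYP-D3(BJ)/def2-SVP in the gas phase, the energies are given in electronic energy and a barrier is counted from the separated molecules, unless something else is named. The saddle point carries a single imaginary frequency of 374i cm-1, and the path has a single stage.

The next matter is the height of the climb. One set of structures, the saddle point and the minima on both sides as optimised at B3LYP-D3(BJ)/def2-SVP, gives a barrier in electronic energy above the separated molecules in the gas phase of 10.9 kcal/mol at B3LYP-D3(BJ)/def2-SVP, 9.8 kcal/mol at B3LYP-D3(BJ)/6-31G(d), 14.4 kcal/mol at M06-2X/def2-TZVP, 10.3 kcal/mol at PBE0-D3(BJ)/def2-TZVP and 12.2 kcal/mol at ωB97M-V/def2-TZVP. The blind forecast of 24.0 kcal/mol for the barrier in electronic energy above the separated molecules at ωB97M-V/def2-TZVP//B3LYP-D3(BJ)/def2-SVP in the gas phase was 11.8 kcal/mol too high. For the step as a whole the calculation gives a reaction energy of -6.5 kcal/mol at ωB97M-V/def2-TZVP//B3LYP-D3(BJ)/def2-SVP in the gas phase, in electronic energy, between the separate, relaxed molecules of the two sides.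

The geometry comes next, beginning with the new carbon-carbon bond. The optimised saddle point has a C9-C6 distance of 1.82 Å at the transition state, against a C9-C6 distance of 1.58 Å at the product end of the path. The blind forecast of 2.05 Å for C9-C6 at the transition state was 0.23 Å too long. The new carbon-oxygen bond shows a C7-O1 distance of 2.10 Å, against a C7-O1 distance of 1.47 Å at the product end of the path. The blind forecast of 2.35 Å for C7-O1 at the transition state was 0.25 Å too long.

Which way does electron density move between the partners? The frontier orbitals open that question. Partner A has the HOMO of partner A at -5.5 eV at B3LYP-D3(BJ)/def2-SVP and the LUMO of partner A at 0.7 eV at B3LYP-D3(BJ)/def2-SVP. Partner B has the HOMO of partner B at -7.2 eV at B3LYP-D3(BJ)/def2-SVP and the LUMO of partner B at -2.2 eV at B3LYP-D3(BJ)/def2-SVP. The gap from the HOMO of partner B to the LUMO of partner A at B3LYP-D3(BJ)/def2-SVP, 7.9 eV, is larger than the gap from the HOMO of partner A to the LUMO of partner B at B3LYP-D3(BJ)/def2-SVP, 3.4 eV. Bond orders are Wiberg bond orders in the IAO basis and charges are IAO charges, at B3LYP-D3(BJ)/def2-SVP. Partner A has given up 0.40 e of charge at the transition state, and partner B has taken up 0.40 e of charge at the transition state. Within partner B, the carbonyl oxygen shows O1 with a charge of -0.40 e at the reactant end of the path and O1 with a charge of -0.56 e at the transition state. The carbonyl carbon shows C6 with a charge of 0.25 e at the reactant end of the path and C6 with a charge of 0.13 e at the transition state.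

How far have the bonds come at the saddle point? The two new bonds stand at a bond order of 0.62 for C9-C6 and a bond order of 0.27 for C7-O1. In the old framework the calculation has a bond order of 1.31 for C6-O1 and a bond order of 1.64 for C5-C3. C9-C6 stands at 67% of its change in bond order, and C7-O1 stands at 31% of its change in bond order. Along the path C9-C6 changes before C7-O1. The motion across the barrier tells the same bonds apart: of the stretching of the two forming bonds in the imaginary mode, C9-C6 makes up 63%. On average the two forming bonds stand at 49% of their change in bond order at the transition state. The blind forecast that the transition state would be central holds: the saddle point is central.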